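I start with what is drawn. The dipole is `CC(=O)[C:3]#[N+:9][O-:5]`. C3 carries an acetyl group, N9 sits in the middle, O5 is the charged end. The other partner is `FC(F)(F)[C:8]#[CH:6]`. C8 bears the trifluoromethyl group, C6 bears only a hydrogen. C3-C6 forms and O5-C8 forms. That closes the ring of `CC(=O)[c:3]1[n:9][o:5][c:8](C(F)(F)F)[cH:6]1`. At the transition state the reacting atoms form a ring of five atoms.

How high is the climb? The forecaster reasoned that both partners are electron-poor and that this should slow the addition. It reasoned that the terminal alkyne is small at C6 and that the approach should cost nothing extra. The barrier was expected to lie a little above that of an ordinary pair of this kind. For the reaction energy the forecaster argued that two pi bonds would become two sigma bonds and that the new ring should add further stabilisation. A strongly downhill step was expected.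

Now I need an energy, and a convention for it: what follows is electronic energy at ωB97M-V/def2-TZVP on geometries from B3LYP-D3(BJ)/def2-SVP in the gas phase wherever nothing else is named, with each barrier counted from the separated molecules. For the saddle point the calculation gives a 9.4 kcal/mol barrier in electronic energy above the separated molecules at ωB97M-V/def2-TZVP//B3LYP-D3(BJ)/def2-SVP in the gas phase. The blind forecast of 15.0 kcal/mol for the barrier in electronic energy above the separated molecules at ωB97M-V/def2-TZVP//B3LYP-D3(BJ)/def2-SVP in the gas phase was 5.6 kcal/mol too high. Across the whole step I find a -89.8 kcal/mol reaction energy in electronic energy between the separate, relaxed molecules of the two sides at ωB97M-V/def2-TZVP//B3LYP-D3(BJ)/def2-SVP in the gas phase. On that energy, the blind forecast of -66.0 kcal/mol for the reaction energy in electronic energy between the separate, relaxed molecules of the two sides at ωB97M-V/def2-TZVP//B3LYP-D3(BJ)/def2-SVP in the gas phase was 23.8 kcal/mol too high.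

That was one barrier. I walk through the kinds of energy. Zero-point energy comes next: going from electronic energy to electronic energy with zero-point energy at B3LYP-D3(BJ)/def2-SVP in the gas phase moves the barrier, counted from the separated molecules, by 0.5 kcal/mol, which counts as about the same. Then enthalpy: going from electronic energy to enthalpy at B3LYP-D3(BJ)/def2-SVP in the gas phase moves the barrier, counted from the separated molecules, by 0.2 kcal/mol, which counts as about the same.

The free energy of activation is the free energy of the transition state minus that of the chosen starting point, with thermal and entropic terms included. I commit to the harmonic version: going from electronic energy to free energy (harmonic, 1 atm) at B3LYP-D3(BJ)/def2-SVP in the gas phase raises the barrier, counted from the separated molecules, by 12.1 kcal/mol. With the other treatment of the low modes, going from electronic energy to free energy (low modes after Grimme, 1 atm) at B3LYP-D3(BJ)/def2-SVP in the gas phase raises the barrier, counted from the separated molecules, by 13.0 kcal/mol. I change the standard state as well and arrive at a 20.5 kcal/mol barrier in free energy (low modes after Grimme, 1 M) above the separated molecules at ωB97M-V/def2-TZVP//B3LYP-D3(BJ)/def2-SVP in the gas phase.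

Now the starting point of the count. The two partners can form a complex, and from there the same saddle point shows a 13.5 kcal/mol barrier in electronic energy above the complex of the two partners at ωB97M-V/def2-TZVP//B3LYP-D3(BJ)/def2-SVP in the gas phase. In free energy that zero yields a 14.8 kcal/mol barrier in free energy (low modes after Grimme, 1 M) above the complex of the two partners at ωB97M-V/def2-TZVP//B3LYP-D3(BJ)/def2-SVP in the gas phase. How far apart do the two zeros lie at the level of the geometries? There, counted from the complex of the two partners the barrier in electronic energy at B3LYP-D3(BJ)/def2-SVP in the gas phase is 6.8 kcal/mol higher than counted from the separated molecules. The depth of the complex is no sharp number here: in a double-zeta basis close partners borrow each other's basis functions, and that lowers both the complex and the transition state by a few kcal/mol against the separated molecules.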